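What barrier does this ring closure have, and how far does the number differ from one setting of the calculation to another?

Begin with the ring of five reacting atoms at the saddle point, and read it off the step as drawn: `C=CC[N+:6](=[CH2:8])[O-:5].CC(=O)N[CH:3]=[CH2:2]>>C=CC[N:6]1[CH2:8][CH2:2][C@H:3](NC(C)=O)[O:5]1`. Going round that ring you pass C8, N6, O5, C3 and C2 and return to C8, and the transition state is endo.

Three of those atoms belong to the nitrone on the left. C8 is a methylene end, doubly bonded to N6. N6 carries the formal positive charge and an allyl group. O5 carries the formal negative charge and is singly bonded to N6.

The other two atoms belong to the second molecule, an acetamide with a vinyl group on its nitrogen. C2 is the methylene end of that vinyl group, and C3 is the carbon that bears the amide nitrogen.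

Now pair the ends. The product joins C8 to C2, methylene to methylene, and O5 to C3, so the oxygen ends up on the carbon that holds the amide nitrogen. Two bonds form, C8-C2 and O5-C3. C8-N6 drops to a single bond, and C2-C3 drops to a single bond. N6-O5 is drawn as a single bond on both sides.

The drawn product has a five-membered ring of N6, C8, C2, C3 and O5. The allyl group on N6 keeps its double bond, and the acetamide group stands on C3, a stereocentre in the product as drawn. All of these changes belong to the same step.

How high, then, is the saddle point of this step?

No structure was relaxed in a solvent: each number there rests on single points at the gas-phase geometries and is set against the gas phase; energies are electronic, at B3LYP-D3(BJ)/def2-SVP, the barrier counted from the complex of the two partners; 0.5 kcal/mol or less counts as about the same.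

The calculation arrives at a barrier of 16.0 kcal/mol in the gas phase.

With the conductor-like model, acetonitrile raises the barrier by 0.5 kcal/mol; toluene raises it by 0.2 kcal/mol: both count as about the same as in the gas phase.

With SMD, acetonitrile raises the barrier by 0.3 kcal/mol; toluene raises it by 0.3 kcal/mol: both count as about the same as in the gas phase.

The conductor-like model and SMD lie within 0.5 kcal/mol of each other in the barrier, for each solvent.

The charges are IAO charges.

The labelled atoms are C8, N6 and O5 of the nitrone and C2 and C3 of the vinyl group, and at them C8-C2 and O5-C3 form and C8-N6 and C2-C3 drop to single bonds.

Signs aside, the labelled atoms bear 0.26 e less charge at the transition state than at the reactant end of the path.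

Take 100 steps computed alike whose labelled atoms bear over 0.10 e less charge, signs aside, at the transition state: acetonitrile in the conductor-like model lowers the barrier in 31 of them, leaves it about the same in 36 and raises it in 33; this step is among the 36 with about the same barrier; in SMD acetonitrile leaves this step's barrier about the same.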